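The question asks what barrier one saddle point gives at each of six levels, and how far each level shifts it from the level of the geometry.

The step as drawn is `FC(F)[CH2:7][OH:8].FC(F)[C:4](c1cccc(Cl)c1)=[O:9]>>FC(F)[CH:7]=[O:8].FC(F)[C@H:4](c1cccc(Cl)c1)[OH:9]`. On the left, C7 carries a difluoromethyl group, two hydrogens, of which one is called H7 here, and the oxygen O8, which bears H8. In the partner, C4 is a carbonyl carbon, double-bonded to O9, and it stands between a second difluoromethyl group and a chlorinated benzene ring. On the right, C7 is the carbonyl carbon of an aldehyde and still carries its difluoromethyl group and one hydrogen, while C4 now bears the former H7 and O9 bears the former H8.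

As drawn, from left to right, this step is an uncatalysed transfer of two hydrogens from an alcohol to a carbonyl group.

Reading the drawing bond by bond, H7-C7 breaks and O8-H8 breaks. H7-C4 forms and H8-O9 forms. C7-O8 rises to a double bond, and C4-O9 drops to a single bond.

The saddle point and the minima on both sides were optimised at B3LYP-D3(BJ)/def2-SVP, and every other level here is a single point on those geometries. Here the level is B3LYP-D3(BJ)/def2-SVP in the gas phase, energies are told in electronic energy and a barrier is measured from the separated molecules, save where something else is named. Two things are open. How far does each other level shift the barrier from the geometry's own level, and what barrier stands at each?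

The opening comparison keeps the basis set of the geometry's own level. Set against B3LYP-D3(BJ)/def2-SVP, B3LYP/def2-SVP//B3LYP-D3(BJ)/def2-SVP raises the barrier, counted from the separated molecules, by 6.6 kcal/mol; both barriers are in electronic energy in the gas phase. The next level keeps the functional of the geometry's own level and changes the basis set. Set against B3LYP-D3(BJ)/def2-SVP, B3LYP-D3(BJ)/def2-TZVP//B3LYP-D3(BJ)/def2-SVP raises the barrier, counted from the separated molecules, by 7.6 kcal/mol; both barriers are in electronic energy in the gas phase. The two levels that come next use that same basis set with another functional. Set against B3LYP-D3(BJ)/def2-SVP, M06-2X/def2-TZVP//B3LYP-D3(BJ)/def2-SVP raises the barrier, counted from the separated molecules, by 10.2 kcal/mol; both barriers are in electronic energy in the gas phase. Set against B3LYP-D3(BJ)/def2-SVP, PBE0-D3(BJ)/def2-TZVP//B3LYP-D3(BJ)/def2-SVP raises the barrier, counted from the separated molecules, by 4.3 kcal/mol; both barriers are in electronic energy in the gas phase. The final level changes both functional and basis set. Set against B3LYP-D3(BJ)/def2-SVP, ωB97X-D/6-311+G(d,p)//B3LYP-D3(BJ)/def2-SVP raises the barrier, counted from the separated molecules, by 9.8 kcal/mol; both barriers are in electronic energy in the gas phase.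

With the shifts told, the barriers themselves can be set down in the same order of levels. One set of structures, the saddle point and the minima on both sides as optimised at B3LYP-D3(BJ)/def2-SVP, gives a barrier in electronic energy above the separated molecules in the gas phase of 23.0 kcal/mol at B3LYP-D3(BJ)/def2-SVP, 29.6 kcal/mol at B3LYP/def2-SVP, 30.6 kcal/mol at B3LYP-D3(BJ)/def2-TZVP, 33.2 kcal/mol at M06-2X/def2-TZVP, 27.3 kcal/mol at PBE0-D3(BJ)/def2-TZVP and 32.8 kcal/mol at ωB97X-D/6-311+G(d,p).

One quantity remains for the answer: what energy lies between the two sides of the drawing at each level? The calculation places the two sides apart by a 7.4 kcal/mol reaction energy at B3LYP-D3(BJ)/def2-SVP in the gas phase, in electronic energy, between the separate, relaxed molecules of the two sides. In the same order of levels, the next entry is a 7.7 kcal/mol reaction energy at B3LYP/def2-SVP//B3LYP-D3(BJ)/def2-SVP in the gas phase, in electronic energy, between the separate, relaxed molecules of the two sides. Then comes a 7.4 kcal/mol reaction energy at B3LYP-D3(BJ)/def2-TZVP//B3LYP-D3(BJ)/def2-SVP in the gas phase, in electronic energy, between the separate, relaxed molecules of the two sides. The next value is a 6.2 kcal/mol reaction energy at M06-2X/def2-TZVP//B3LYP-D3(BJ)/def2-SVP in the gas phase, in electronic energy, between the separate, relaxed molecules of the two sides. Then stands a 7.0 kcal/mol reaction energy at PBE0-D3(BJ)/def2-TZVP//B3LYP-D3(BJ)/def2-SVP in the gas phase, in electronic energy, between the separate, relaxed molecules of the two sides. The series closes with a 6.4 kcal/mol reaction energy at ωB97X-D/6-311+G(d,p)//B3LYP-D3(BJ)/def2-SVP in the gas phase, in electronic energy, between the separate, relaxed molecules of the two sides.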